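`CC(C)(c1ccc(F)cc1)[S@H+:7][SiH2-:8]`

I look at the drawing and name what sits where. S7 carries three things: the hydrogen H7, the silicon Si8, and a carbon that bears two methyl groups and a fluorinated benzene ring. S7 has a formal plus charge. Si8 has a formal minus charge, and beyond S7 it holds two hydrogens of its own. The step as drawn is `CC(C)(c1ccc(F)cc1)[S@H+:7][SiH2-:8]>>CC(C)(c1ccc(F)cc1)[S:7][SiH3:8]`.

As drawn, from left to right, this step is a shift of a hydrogen from sulfur to silicon in the Lewis adduct of a silylene with a single thiol molecule, the second half of the insertion into the S-H bond, computed in the gas phase.

I read the change off both sides. Si8-H7 forms. S7-H7 breaks. H7 ends on Si8, which then holds three hydrogens. Both formal charges are gone in the product, and S7 keeps its carbon and Si8.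

That settles the bonds. The energies are still open. How high is the saddle point that carries H7 across? What reaction energy does the step have? And how far does each number differ from level to level?

I fix the structures now. The saddle point and the minima on both sides were optimised at B3LYP-D3(BJ)/def2-SVP. Every other level here is a single point on those geometries. What follows is electronic energy at B3LYP-D3(BJ)/def2-SVP in the gas phase, with each barrier counted from the reactant at its lowest located minimum, wherever nothing else is named.

I begin with the level of the geometries. The calculation gives a barrier of 17.8 kcal/mol above the reactant at its lowest located minimum, in electronic energy at B3LYP-D3(BJ)/def2-SVP in the gas phase. For the whole step I have a reaction energy that comes to -42.6 kcal/mol between the reactant and the product, each at its lowest located minimum, in electronic energy at B3LYP-D3(BJ)/def2-SVP in the gas phase.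

Now I change the basis set and keep the functional. The saddle point here carries a barrier of 18.9 kcal/mol above the reactant at its lowest located minimum, in electronic energy at B3LYP-D3(BJ)/def2-TZVP//B3LYP-D3(BJ)/def2-SVP in the gas phase. The whole step comes with a reaction energy that comes to -43.0 kcal/mol between the reactant and the product, each at its lowest located minimum, in electronic energy at B3LYP-D3(BJ)/def2-TZVP//B3LYP-D3(BJ)/def2-SVP in the gas phase. I note the shift before moving on. From B3LYP-D3(BJ)/def2-SVP to B3LYP-D3(BJ)/def2-TZVP//B3LYP-D3(BJ)/def2-SVP the barrier, counted from the reactant at its lowest located minimum, rises by 1.1 kcal/mol; both barriers are in electronic energy in the gas phase.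

Then I change the functional. The saddle point now carries a barrier of 19.8 kcal/mol above the reactant at its lowest located minimum, in electronic energy at M06-2X/def2-TZVP//B3LYP-D3(BJ)/def2-SVP in the gas phase. The whole step comes with a reaction energy that comes to -45.2 kcal/mol between the reactant and the product, each at its lowest located minimum, in electronic energy at M06-2X/def2-TZVP//B3LYP-D3(BJ)/def2-SVP in the gas phase. One shift remains to note. From B3LYP-D3(BJ)/def2-SVP to M06-2X/def2-TZVP//B3LYP-D3(BJ)/def2-SVP the barrier, counted from the reactant at its lowest located minimum, rises by 2.0 kcal/mol; both barriers are in electronic energy in the gas phase.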